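Student: How do I estimate the barrier and the key distances at the saddle point when a carbon-oxygen single bond adds across a double bond?

Here is the problem. The reaction is `N[C:4](=O)[OH:7].O/[CH:3]=[CH:5]/O>>N[C:4](=O)[CH:3](O)[CH:5](O)[OH:7]`. On the convention of the answer: the level is B3LYP-D3/TZVP in the gas phase and the energies are given in electronic energy, unless something else is named; a barrier is counted from the separate reactants, each as the data set optimised it on its own. The energies are the RGD1 data set's own, at B3LYP-D3/TZVP; the set assigned the saddle point to this reaction with a trained classifier and reports no path followed from it at a DFT level; bond orders and charges are ours, at B3LYP-D3(BJ)/def2-SVP on the data set's geometries. How high is the barrier, and what are the lengths of C4-C3, O7-C5 and C4-O7 at the transition state?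

Begin with the drawings. In the reactant `N[C:4](=O)[OH:7]`, C4 carries an amino group, a doubly bonded oxygen and the hydroxyl oxygen O7. In the reactant `O/[CH:3]=[CH:5]/O`, C3 and C5 are joined by a double bond, and each carries a hydroxyl group of its own. In the product `N[C:4](=O)[CH:3](O)[CH:5](O)[OH:7]`, C4 is bonded to C3, and O7 sits on C5. Setting the two sides next to each other gives the list of changes. C4-C3 forms. O7-C5 forms. C4-O7 breaks. C5-C3 drops to a single bond. The four atoms C4, O7, C5 and C3 make up a ring of four at the transition state.

Now, what would one say with the structures alone? The forecaster reasoned that the two hydroxyl groups should make the double bond a good nucleophile, so that C3 would attack C4. It thought that C5 would take on positive character steadied by its own hydroxyl group, and that this would invite O7 to close onto it. The forecaster argued that the amino group should damp the electrophilic character of C4, and that O7 would be a poor leaving group unless it was captured as it left. The forecaster held that a ring of four should give poor orbital overlap, so it expected a high barrier even with the polar assistance. For the geometry it expected the new carbon-carbon contact to sit at a distance typical of a partly made bond. It expected the breaking bond to be stretched beyond a normal single bond while still bonded.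

Take the height of the climb as the opening question. The calculation gives a barrier of 41.3 kcal/mol in electronic energy at B3LYP-D3/TZVP in the gas phase (above the separate reactants, each as the data set optimised it on its own). On that number, the blind forecast of 38.0 kcal/mol for the barrier in electronic energy at B3LYP-D3/TZVP in the gas phase (above the separate reactants, each as the data set optimised it on its own) came out 3.3 kcal/mol too low.

The two sides also have to be set against each other. For this the calculation gives a reaction energy of -30.9 kcal/mol in electronic energy at B3LYP-D3/TZVP in the gas phase (between the molecules of the two sides, each as the data set optimised it on its own). For the way back it gives a reverse barrier of 72.2 kcal/mol in electronic energy at B3LYP-D3/TZVP in the gas phase (above the product as the data set optimised it on its own).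

Next comes the geometry of the four-membered ring. The calculation finds lengths of 1.73 Å for C4-C3 and 2.11 Å for O7-C5 and 1.64 Å for C4-O7 at the transition state. On the new carbon-carbon contact, the forecast of 2.05 Å for C4-C3 came out 0.32 Å too long. On the bond that breaks, the forecast of 1.95 Å for C4-O7 came out 0.31 Å too long.

Lengths alone do not tell how much bonding each contact holds, and bond orders speak to that question. A word on definitions: charges are IAO charges and bond orders are Wiberg bond orders in the IAO basis, at B3LYP-D3(BJ)/def2-SVP on the data set's geometries. By this count the bond order of C4-C3 at the transition state, 0.65, is larger than that of O7-C5, 0.25. As shares of the change between the two sides, C4-C3 stands at 71% of its change in bond order at the transition state, and O7-C5 stands at 25% of its change in bond order. For the breaking bond, C4-O7 stands at 39% of its change in bond order. The old double bond shows a C5-C3 bond order of 1.13. The question of polar character is one for the charges: the calculation gives a charge of 0.27 e on C5 and a charge of -0.62 e on O7.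

In short: a barrier of 41.3 kcal/mol in electronic energy at B3LYP-D3/TZVP in the gas phase (above the separate reactants, each as the data set optimised it on its own); C4-C3 at 1.73 Å and O7-C5 at 2.11 Å and C4-O7 at 1.64 Å at the transition state.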